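In `[H]/[N:3]=[NH+:5]\[CH-:1]C.N[CH2:2]O>>C[CH:1]([NH:5][NH2:3])[CH:2](N)O`, a methyl group sits on C1, and an amino group and a hydroxyl group sit on C2. Sorted by what happens to the bonds, this step stands with steps that start from two molecules, from a public data set, recomputed at one level, in which likewise a carbon-carbon bond forms, a hydrogen-nitrogen bond forms, a carbon-hydrogen bond breaks and a nitrogen-nitrogen double bond becomes a single bond. In the steps of one class the same bonds change and the same ones share an atom; the members have at most 9 non-hydrogen atoms.

What is each molecule? The first is an open chain running from the methyl carbon through C1 and N5 to N3. C1 also carries one hydrogen and a formal negative charge. N5 carries one hydrogen and a formal positive charge, so the molecule is neutral overall. A double bond joins N5 to N3, and N3 bears one hydrogen. The second molecule has a single carbon, C2, and carries no formal charge; beside its two groups, C2 bears H2 and one further hydrogen.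

Which bonds change between them? C2-C1 forms, joining the two molecules through carbon. C2-H2 breaks and N3-H2 forms, which places H2 on the end nitrogen of the chain. N5-N3 drops to a single bond. At the saddle point the reacting atoms C1, C2, H2, N3 and N5 form a ring of five atoms.

What is new in the product? C2 bears C1 in the place of H2, N3 bears two hydrogens, and C1 and N5 are now neutral.

Measured from the separated molecules, the two barriers share one level, B3LYP-D3(BJ)/def2-SVP, which also gave geometries and harmonic frequencies; each gas counts as ideal, 1 atm, 298.15 K; in this class two molecules meet at the saddle point. To reach a free energy of activation the electronic barrier is corrected for zero-point energy, for thermal enthalpy and, through minus the temperature times its change, for entropy. +10.1 kcal/mol: that is the correction of this step, whose barrier is 33.6 kcal/mol in electronic energy and 43.7 kcal/mol in free energy. +12.0 kcal/mol is the entropy term by itself: where two molecules moved and turned freely, one unit does so at the saddle point, and the rest has become vibration. 36 of this class's steps give a median correction of +9.2 kcal/mol; their middle four fifths span +8.4 kcal/mol to +10.7 kcal/mol; the step told here lies inside that range. A margin of 1.5 kcal/mol around the electronic barrier plus 9.2 kcal/mol took in at least four in five of these steps: keep it for a further step. This step's own sum, 42.8 kcal/mol, misses the computed 43.7 kcal/mol by 0.9 kcal/mol: inside the margin.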